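Let us write the bonds that have to change beside the drawing, `N#Cc1cccc(-c2ccc[c:1](-[c:4]3[n:5][o:7][c:2](=O)[o:9]3)c2)c1>>N#Cc1cccc(-c2ccc[c:1]([N:5]=[C:4]=[O:9])c2)c1.O=[C:2]=[O:7]`: C1-N5 forms, and C1-C4, N5-O7 and C2-O9 break. The reactant carries a five-membered ring on a benzene ring. Going round that heterocycle we meet C4, N5, O7, C2 and O9, and C1 of the benzene ring is bonded to C4. On the right, C1 is bonded to N5, C4 stands between N5 and O9, and C2 leaves with O7 as carbon dioxide. C4-O9 rises to a double bond, and O7-C2 rises to a double bond as well. As drawn, from left to right, this step is a loss of carbon dioxide from a dioxazolone to an isocyanate (the Lossen type).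

We have the saddle point and the minima on both sides optimised at B3LYP-D3(BJ)/def2-SVP, in the gas phase. Each other level we write up here is a single point on those geometries. Two questions now stand on the board. How high is the saddle point above the reactant? And how far does that number differ from level to level?

Our convention comes next: barriers are counted from the reactant at its lowest located minimum; unless something else is named they are given in electronic energy, in the gas phase, at B3LYP-D3(BJ)/def2-SVP. We begin at the level of the optimisation, where the calculation finds a barrier of 42.4 kcal/mol in electronic energy above the reactant at its lowest located minimum at B3LYP-D3(BJ)/def2-SVP in the gas phase. Beside it we write a reaction energy of -41.4 kcal/mol in electronic energy between the separate, relaxed molecules of the two sides at B3LYP-D3(BJ)/def2-SVP in the gas phase.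

Now we turn to B3LYP/def2-SVP. This single point yields a barrier of 42.7 kcal/mol in electronic energy above the reactant at its lowest located minimum at B3LYP/def2-SVP//B3LYP-D3(BJ)/def2-SVP in the gas phase. For the whole step it carries a reaction energy of -44.9 kcal/mol in electronic energy between the separate, relaxed molecules of the two sides at B3LYP/def2-SVP//B3LYP-D3(BJ)/def2-SVP in the gas phase. In electronic energy in the gas phase, the change from B3LYP-D3(BJ)/def2-SVP to B3LYP/def2-SVP//B3LYP-D3(BJ)/def2-SVP moves the barrier, counted from the reactant at its lowest located minimum, by 0.3 kcal/mol, which counts as about the same.

Then we change the basis set and take B3LYP-D3(BJ)/6-31G(d). Here the board gets a barrier of 41.4 kcal/mol in electronic energy above the reactant at its lowest located minimum at B3LYP-D3(BJ)/6-31G(d)//B3LYP-D3(BJ)/def2-SVP in the gas phase. Under it we note a reaction energy of -36.2 kcal/mol in electronic energy between the separate, relaxed molecules of the two sides at B3LYP-D3(BJ)/6-31G(d)//B3LYP-D3(BJ)/def2-SVP in the gas phase.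

That leaves B3LYP/6-31G(d). On the same structures we write down a barrier of 41.7 kcal/mol in electronic energy above the reactant at its lowest located minimum at B3LYP/6-31G(d)//B3LYP-D3(BJ)/def2-SVP in the gas phase. The step itself comes with a reaction energy of -39.8 kcal/mol in electronic energy between the separate, relaxed molecules of the two sides at B3LYP/6-31G(d)//B3LYP-D3(BJ)/def2-SVP in the gas phase. In electronic energy in the gas phase, the change from B3LYP-D3(BJ)/def2-SVP to B3LYP/6-31G(d)//B3LYP-D3(BJ)/def2-SVP moves the barrier, counted from the reactant at its lowest located minimum, by 0.7 kcal/mol, which counts as about the same.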